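In `C[C:3](C[NH:7][CH:2]=O)=[CH2:8]>>C[C@:3]1([CH2:8][CH:2]=O)C[NH:7]1`, N7 bears one hydrogen, a formyl group with its carbon C2, and a methylene group that links it to C3. C3 is an alkene carbon: besides that link it carries a methyl group and a double bond to the terminal methylene carbon C8. The steps of one class all share one pattern of changing bonds between the same elements; in this step a carbon-carbon bond forms, a carbon-nitrogen bond forms, a carbon-nitrogen bond breaks and a carbon-carbon double bond becomes a single bond; the members are steps that start from one molecule, taken from two public data sets and computed anew. For the class it counts which bonds change and which of them share an atom, nothing else in the molecule; no member has more than 10 non-hydrogen atoms. The reactant is an open-chain formamide with a terminal alkene, and C2 carries one hydrogen and a doubly bonded oxygen besides its bond to N7. N7 and C3 stand one methylene carbon apart, so a bond between them closes a ring. In the step, the C2-C8 bond forms between the formyl carbon and the alkene terminus, and the N7-C3 bond forms between the nitrogen and the inner alkene carbon. The N7-C2 bond breaks, and C3-C8 drops to a single bond. At the saddle point the reacting atoms C2, C8, C3 and N7 form a ring of four atoms. New in the product `C[C@:3]1([CH2:8][CH:2]=O)C[NH:7]1` is an aziridine ring of three atoms, made up of C3, N7 and the linking methylene carbon. Beyond its ring bonds, N7 now bears its hydrogen, and C3 bears the methyl group and a side chain in which C8 is a methylene group carrying C2 as an aldehyde. Both barriers are electronic energies in the gas phase, counted from the minimum at the reactant end of the path, on geometries from B3LYP-D3(BJ)/def2-SVP. 71.7 kcal/mol at B3LYP/def2-SVP, 71.2 kcal/mol at B3LYP-D3(BJ)/def2-SVP: this step's barrier moves by -0.5 kcal/mol between the two. Among the 182 steps of its class computed alike the median move is -0.7 kcal/mol; between -1.8 kcal/mol and +0.2 kcal/mol lie eight of ten: this step lies inside that span. The class moves by -0.7 kcal/mol in the median, by less than its allowance; on a single step the median may help or not; the barrier at B3LYP-D3(BJ)/def2-SVP of a next step computed alike is estimated by its barrier at B3LYP/def2-SVP with the class's median added, give or take 1.1 kcal/mol: eight of ten or more of the counted steps lay inside. Left as it stands, this step's 71.7 kcal/mol at B3LYP/def2-SVP lies 0.5 kcal/mol from its barrier at B3LYP-D3(BJ)/def2-SVP; the sum with the median, 71.0 kcal/mol, is 0.2 kcal/mol off, within the allowance. This step is itself among the 182 steps counted.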